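How far along its path does the saddle point of this ketene step lie, and how does that stand among the steps of its class?

Let us begin with what sits on the reacting atoms, and read the reaction as drawn: `CC(=O)[C:5]([C:10](C)=[O:4])=[C:6]=[O:1].[CH2:8]=[O:7]>>CC(=O)[C:5]1=[C:10](C)[O:4][CH2:8][O:7][C:6]1=[O:1]`. Take the ketene partner, `CC(=O)[C:5](=[C:6]=[O:1])[C:10](C)=[O:4]`, atom by atom. C6 is the central carbon of the ketene unit; it has two neighbours, O1 and C5, each joined to it by a double bond. C5 bears no hydrogen. Besides C6, it is bonded to C10 and to the carbonyl carbon of an acetyl group whose atoms carry no labels. C10 is the carbonyl carbon of a second acetyl group: it bears a methyl group, it is joined to C5, and it holds O4 by a double bond. The reacting oxygen O4 therefore stands at one end of a chain of atoms, O4, C10, C5, C6, and the ketene carbon C6 stands at the other end. The second partner, `[CH2:8]=[O:7]`, is formaldehyde: C8 bears two hydrogens and is double-bonded to O7, with no other group on it.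

The step drawn here, read from left to right, is a [4+2] cycloaddition of an alpha-oxoketene with a carbonyl compound to a 1,3-dioxin-4-one.

Now follow the bonds one at a time. Two bonds form: O4-C8 joins the acetyl oxygen to the formaldehyde carbon, and C6-O7 joins the ketene carbon to the formaldehyde oxygen. The drawing has no bond that breaks outright. Three double bonds of the drawn reactants become single: O4-C10 drops to a single bond, C5-C6 drops to a single bond, and C8-O7 drops to a single bond. C10-C5 rises to a double bond. C6-O1 is drawn double on both sides.

The product, `CC(=O)[C:5]1=[C:10](C)[O:4][CH2:8][O:7][C:6]1=[O:1]`, has a six-membered ring that runs C5, C10, O4, C8, O7, C6 and back to C5. On that ring, C5 still bears the unlabelled acetyl group and C10 still bears its methyl group. C8 is now a methylene carbon bonded to both O4 and O7, and C6 carries O1 as a carbonyl oxygen, next to O7 and C5.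

Counted from the complex of the two partners, the energies are electronic, at B3LYP-D3(BJ)/def2-SVP in the gas phase; how far a bond has come is measured by the share made of its change in Wiberg bond order from end to end of the path. The step has a barrier of 7.4 kcal/mol and a reaction energy of -28.8 kcal/mol. The saddle point in numbers: O4-C8 2.11 Å (bond order 0.21) and C6-O7 2.08 Å (bond order 0.22). On the mean the two forming bonds have come 21% of their way at the saddle point; the 179 steps of its class computed alike show a median of 23%, eight of ten between 17% and 31%: this step lies inside that span. Of these steps the half with a reaction energy of -23.6 kcal/mol or under has its saddle points at a median of 21%, the other half at 26%: in this class the bonds have come less far at the saddle points of the more downhill steps; this step is of the more downhill half. Three classes computed alike, in the order of their median reaction energies, each with that median and with the median of how far the bonds have come at its saddle points: an addition of a singlet carbene to an alkene (cyclopropanation), 40 steps: -47.4 kcal/mol, 34%; this step's class, 179 steps: -23.6 kcal/mol, 23%; a 1,3-silyl shift of an allylsilane, 181 steps: +4.2 kcal/mol, 51%. Eight of ten or more of the steps of this step's class keep within 8 points of its median; allow for as much on a next step of the class; less far the more downhill that next step is.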